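`c1(-c2ccc(C)cc2)c(cn(n1)-c1ccccc1)/C=N/[NH:4][C:8](=[O:6])[C:5](=[O:2])[NH:7][c:3]1c(Cl)ccc(c1)Cl`

The part that moves is the amide link C5-N7, where the carbonyl carbon C5 meets the nitrogen N7, which carries H7 and the dichlorophenyl ring through C3. Here is the whole molecule: `c1(-c2ccc(C)cc2)c(cn(n1)-c1ccccc1)/C=N/[NH:4][C:8](=[O:6])[C:5](=[O:2])[NH:7][c:3]1c(Cl)ccc(c1)Cl`. The motion is a turn around the carbon-nitrogen bond in an N-aryl amide. C5 sits beside a second carbonyl carbon, C8, which carries O6 and the hydrazone nitrogen N4. The origin of coordinates and energies is OrbMol v2, a neural network potential. Beyond N4, the chain reaches a pyrazole ring bearing a phenyl group and a methylphenyl group. The side of O2 is held by H7 at the outset and by C3 at the finish.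

The forecaster saw an unusual amide at the start, with the ring pointing towards the C8 carbonyl, crowding it, twisting out of conjugation and leaving the dipoles poorly arranged. The forecaster judged the end clearly lower, for it regained the favoured amide geometry, gave H7 a weak contact to O6, kept an aryl hydrogen near O2 and let the ring lie almost in plane with H7 touching the ortho chlorine. For the barrier, the forecaster looked to the lost donation from the N7 lone pair into C5. The ring competed for that pair and cut the cost, while the electron-poor oxalyl carbonyl demanded more donation, and the forecaster let these effects roughly cancel. The climb from the start was then taken as the ordinary amide cost from the stable form, reduced by the gap between the forms. At the saddle, the forecaster pictured N7 going pyramidal and the moving bond stretching towards a single bond.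

The scale is gas-phase electronic energy, from the starting minimum. The computation yields a climb of 15.9 kcal/mol to the saddle point. The path started from one starting conformer. Counted from the start, the final form is 4.6 kcal/mol lower, and the same profile holds a barrier of 20.5 kcal/mol for the way back. The guess for the barrier, 13.0 kcal/mol, turned out 2.9 kcal/mol too low. The guess of -8.0 kcal/mol for the end minus the start turned out 3.4 kcal/mol too low. The potential was built to copy ωB97M-V/def2-TZVPD.

Now watch the axis itself. C5-N7 goes from 1.36 Å at the outset to 1.43 Å at the top and to 1.35 Å at the finish. The forecast of 1.43 Å for the axis at the transition state met the computed value. At the outset the angle sum at N7 is 359°, at the top about 340°, at the finish 360°. At the top both groups on N7 lean away from O2, one on each face of the carbonyl plane. Then come the angles that describe the turn. At the top the torsion O2-C5-N7-H7 comes to 118°; it is about 0° at the outset and about 180° at the finish, and at the outset the torsion O2-C5-N7-C3 is about -165°, at the top -112°, at the finish about 0°. C5-O2 passes from 1.21 Å at the outset to 1.19 Å at the top and to 1.21 Å at the finish. C5-C8 goes from 1.54 Å at the outset to 1.55 Å at the top and to 1.54 Å at the finish. Now follow the forecaster's contact: the distance H7···O6 is 3.8 Å at the outset, 2.6 Å at the top and 2.2 Å at the finish. At the top the departure from flat about C8-C5 comes to about 10°; it is about 15° at the outset and about 0° at the finish. A turn about N7-C3 comes with the motion. Just one of the two paths over the top was computed.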